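`O=C1CC[N+:2](=[CH2:6])[N-:5]1.FC(F)(F)[N:9]=[CH2:3]`

I start with the bonds: C6-C3 and N5-N9 have to form in `O=C1CC[N+:2](=[CH2:6])[N-:5]1.FC(F)(F)[N:9]=[CH2:3]>>O=C1CC[N:2]2[CH2:6][CH2:3][N:9](C(F)(F)F)[N:5]12`. The step drawn here, read from left to right, is a 1,3-dipolar cycloaddition of an azomethine imine to an imine. This way round is computed here as a rival to the other one; whether partners of these two kinds take it in an experiment is not said here. Partner A is `[CH2:6]=[N+:2]1CCC(=O)[N-:5]1`, which bears N2, N5 and C6, and partner B is `[CH2:3]=[N:9]C(F)(F)F`, which bears C3 and N9.

Now I read the drawing. Partner A is a five-membered ring with a carbonyl group. Two methylene groups link the carbonyl carbon to N2. N2 bears the positive formal charge and a double bond to the methylene carbon C6. N5 bears the negative formal charge and closes the ring back to the carbonyl carbon. That carbonyl group stands right next to a reacting atom. Partner B is smaller. C3 is its methylene end, and N9 carries the trifluoromethyl group. C6 meets C3, and N5 meets N9. C6-N2 drops to a single bond. C3-N9 drops to a single bond. N2 and N5 stay bonded, so the new ring holds N2, C6, C3, N9 and N5.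

What is open? Does one new bond run ahead of the other? Which partner gives up electrons? What does it cost to bend each partner into shape? How high is the barrier, and where does the step end? I take these in turn: geometry, then electrons, then energy.

The shape of this transition state is exo. The optimised saddle point has C6-C3 at 1.95 Å and N5-N9 at 2.38 Å at the transition state. I set those beside C6-C3 measuring 1.54 Å at the product end of the path and N5-N9 measuring 1.39 Å.

I want bond orders next. The charges are IAO charges and the bond orders are of Wiberg's kind, in the IAO basis, at B3LYP-D3(BJ)/def2-SVP. The saddle point carries a bond order of 0.52 for C6-C3 at the transition state and a bond order of 0.22 for N5-N9. On the other pair of bonds I find a bond order of 1.26 for C6-N2 and a bond order of 1.45 for C3-N9. Now the progress of the new bonds: C6-C3 has covered 52% of the way to its product bond order, and N5-N9 has covered 20% of the way to its product bond order. Along the path C6-C3 changes before N5-N9. The path has a single stage, and the transition state is early.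

Now the electrons. Partner A has given up 0.24 e of charge at the transition state, and partner B has taken up 0.24 e of charge at the transition state. On N5 I compare a charge of -0.35 e on N5 at the reactant end of the path with a charge of -0.22 e on N5 at the transition state. Then the frontier orbitals: the gap from the HOMO of partner B to the LUMO of partner A at B3LYP-D3(BJ)/def2-SVP, 6.7 eV, is larger than the gap from the HOMO of partner A to the LUMO of partner B at B3LYP-D3(BJ)/def2-SVP, 4.5 eV.

Energies come last. Energies are given in electronic energy at ωB97M-V/def2-TZVP//B3LYP-D3(BJ)/def2-SVP in the gas phase, unless something else is named, and a barrier is counted from the separated molecules. What does the bending cost, and what do the partners get back from each other? The 14.2 kcal/mol of electronic energy to distort partner A, the 12.6 kcal/mol of electronic energy to distort partner B and the electronic interaction energy of -21.9 kcal/mol between them add up to the barrier of 4.9 kcal/mol in electronic energy above the separated molecules at B3LYP-D3(BJ)/def2-SVP in the gas phase.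

How high is the barrier, then? In the calculation, the step has to clear a 10.3 kcal/mol barrier in electronic energy above the separated molecules at ωB97M-V/def2-TZVP//B3LYP-D3(BJ)/def2-SVP in the gas phase. Where does it end? The step closes with a reaction energy of -21.8 kcal/mol in electronic energy between the separate, relaxed molecules of the two sides at ωB97M-V/def2-TZVP//B3LYP-D3(BJ)/def2-SVP in the gas phase.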